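What the forecaster could see were the two structures, the bonds that change, the level, the medium and what was asked; what it could not see was any number of the calculation. The step as drawn is `CC(C)(C)[CH:8]=[N+:1]=[N-:9].c1coc([C:3]#[CH:7])c1>>CC(C)(C)[C@@H:8]1[N:1]=[N:9][CH:7]=[C:3]1c1ccco1`.

The step drawn here, read from left to right, is a 1,3-dipolar cycloaddition of a diazo compound to an alkyne.

Partner A is `CC(C)(C)[CH:8]=[N+:1]=[N-:9]`, which bears N1, C8 and N9, and partner B is `[CH:7]#[C:3]c1ccco1`, which bears C3 and C7.

What do the drawings themselves say? C8 carries the tert-butyl group and one hydrogen and is bonded to N1, and N1 is bonded to N9 at the end of the chain. C3 carries the furyl group and is triple-bonded to C7, which bears the terminal hydrogen. Two new bonds form, C8-C3 and N9-C7. C8-N1 drops to a single bond, and C3-C7 is drawn triple on the left and double on the right. The product is drawn with a five-membered ring.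

How long should the two forming bonds be at the saddle point? The forecaster reasoned that C8 would be the nucleophilic end of the dipole. It thought that C3 would be the less electrophilic alkyne carbon. The forecaster expected C8-C3 to be shorter than N9-C7 by a small margin.

How far along the path should the saddle point lie? The forecaster reasoned that a strongly exothermic step should have an early transition state. That early position should leave both forming bonds long.

How high should the barrier be? The forecaster reasoned from a parent diazoalkane with a simple alkyne. It thought that the furyl group should help a little by lowering the acceptor level of the alkyne. It reasoned that joining the carbon with the tert-butyl group to the carbon with the furyl group would cost more through electronic mismatch. The forecaster concluded that the barrier should stand above that of the parent case.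

Now the calculation takes these questions up. What kind of path connects the two sides? The path has a single stage, and its saddle point carries a single imaginary frequency of 418i cm-1.

What are the two contacts at that saddle point? The optimised structure has C8-C3 measuring 2.31 Å at the transition state. The forecast of 2.30 Å for C8-C3 is 0.01 Å shorter than the calculated value and counts as a hit.

On the nitrogen side of the ring the saddle point has N9-C7 measuring 2.25 Å. The forecast of 2.42 Å for N9-C7 is 0.17 Å longer than the calculated value. The forecast that C8-C3 would be shorter than N9-C7 at the saddle point does not hold. The closed ring has C8-C3 measuring 1.51 Å at the product end of the path and N9-C7 measuring 1.41 Å.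

Bond orders are Wiberg bond orders in the IAO basis and charges are IAO charges, at B3LYP-D3(BJ)/def2-SVP. How far have the two new bonds come at the saddle point? The bond order of C8-C3 at the transition state, 0.28, and that of N9-C7, 0.28, are about the same. C8-C3 has covered 28% of the way to its product bond order at the transition state, and N9-C7 has covered 24% of the way to its product bond order. The two forming bonds have made 26% of their change in bond order on average. Inside the partners the computed structure has a bond order of 1.33 for C8-N1, a bond order of 2.47 for C3-C7 and a bond order of 2.27 for N1-N9. The same structure has a synchronicity of 0.94 at the transition state. The blind forecast that the transition state would be early holds: the saddle point is early.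

Where does the charge go as the partners meet? Partner A has given up 0.14 e of charge at the transition state, and partner B has taken up 0.14 e of charge at the transition state. What do the frontier orbitals of the separated partners show? The gap from the HOMO of partner A to the LUMO of partner B at B3LYP-D3(BJ)/def2-SVP, 4.8 eV, and the gap from the HOMO of partner B to the LUMO of partner A at B3LYP-D3(BJ)/def2-SVP, 4.9 eV, are about the same.

Energy is the remaining question. Unless the sentence names something else, read every energy as enthalpy at ωB97M-V/def2-TZVP on geometries from B3LYP-D3(BJ)/def2-SVP in the gas phase and every barrier as measured from the separated molecules. Across the whole step the calculation gives a -56.8 kcal/mol reaction energy at ωB97M-V/def2-TZVP//B3LYP-D3(BJ)/def2-SVP in the gas phase, in enthalpy, between the separate, relaxed molecules of the two sides.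

Which partner costs more to distort? The electronic distortion energy of partner B at B3LYP-D3(BJ)/def2-SVP in the gas phase, 10.6 kcal/mol, is smaller than that of partner A, 15.6 kcal/mol.

How do those costs meet the attraction between the partners? The 15.6 kcal/mol of electronic energy to distort partner A, the 10.6 kcal/mol of electronic energy to distort partner B and the electronic interaction energy of -17.9 kcal/mol between them add up to the barrier of 8.3 kcal/mol in electronic energy above the separated molecules at B3LYP-D3(BJ)/def2-SVP in the gas phase.

How high is the climb to the saddle point? Level after level on the same structures (the saddle point and the minima on both sides, from B3LYP-D3(BJ)/def2-SVP), the barrier in enthalpy above the separated molecules in the gas phase reads 8.9 kcal/mol at B3LYP-D3(BJ)/def2-SVP, 11.4 kcal/mol at M06-2X/6-311+G(d,p), 8.3 kcal/mol at PBE0-D3(BJ)/def2-SVP, 14.5 kcal/mol at ωB97X-D/def2-TZVP and 12.1 kcal/mol at ωB97M-V/def2-TZVP. The blind forecast of 19.0 kcal/mol for the barrier in enthalpy above the separated molecules at ωB97M-V/def2-TZVP//B3LYP-D3(BJ)/def2-SVP in the gas phase lies 6.9 kcal/mol over the calculated value.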